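What can be read off the drawings before any energy is known? In `C[C:7]#[N+:1][O-:2]` the carbon C7 bears a methyl group and is tied through N1 to the oxide oxygen O2. In `COC(=O)[C:6]1=[CH:9]CCC1=O` the ring carbon C6 carries the ester group and sits next to the ring ketone, while its partner C9 carries a hydrogen. Two bonds form, C7-C9 and O2-C6, and the product `COC(=O)[C@@]12ON=C(C)[C@@H]1CCC2=O` holds a new five-membered ring fused to the cyclopentanone.

How high should the saddle point lie? The forecaster reasoned that two carbonyl groups on C6 would leave C9 short of electrons and ready for the carbon end of the dipole (probably a mistaken match of polarity, since the nucleophilic end of a nitrile oxide is the oxygen), which should ease the climb. It thought that the quaternary centre arising at C6 would cost something in return. For the reaction energy, the forecaster argued that trading two pi bonds for two sigma bonds should release much energy, and that lost enone conjugation would take some of it back.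

Which convention has to be fixed before a number means anything? Here energies are given in electronic energy at ωB97M-V/def2-TZVP//B3LYP-D3(BJ)/def2-SVP in the gas phase, unless something else is named, and a barrier is counted from the separated molecules. For the saddle point the calculation finds a barrier of 11.9 kcal/mol in electronic energy above the separated molecules at ωB97M-V/def2-TZVP//B3LYP-D3(BJ)/def2-SVP in the gas phase. On that height, the blind forecast of 15.0 kcal/mol for the barrier in electronic energy above the separated molecules at ωB97M-V/def2-TZVP//B3LYP-D3(BJ)/def2-SVP in the gas phase came out 3.1 kcal/mol too high. Across the whole step there is a reaction energy of -41.9 kcal/mol in electronic energy between the separate, relaxed molecules of the two sides at ωB97M-V/def2-TZVP//B3LYP-D3(BJ)/def2-SVP in the gas phase. The blind forecast of -40.0 kcal/mol for the reaction energy in electronic energy between the separate, relaxed molecules of the two sides at ωB97M-V/def2-TZVP//B3LYP-D3(BJ)/def2-SVP in the gas phase came out 1.9 kcal/mol too high, which counts as a hit.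

What does the kind of energy do to the quoted value? Zero-point energy is the vibrational energy that a molecule keeps even in its lowest state. With it included one has a barrier of 12.8 kcal/mol in electronic energy with zero-point energy above the separated molecules at ωB97M-V/def2-TZVP//B3LYP-D3(BJ)/def2-SVP in the gas phase. The next kind is a barrier of 12.2 kcal/mol in enthalpy above the separated molecules at ωB97M-V/def2-TZVP//B3LYP-D3(BJ)/def2-SVP in the gas phase. Then comes a barrier of 25.2 kcal/mol in free energy (harmonic, 1 atm) above the separated molecules at ωB97M-V/def2-TZVP//B3LYP-D3(BJ)/def2-SVP in the gas phase. Treating the low modes differently yields a barrier of 25.5 kcal/mol in free energy (low modes after Grimme, 1 atm) above the separated molecules at ωB97M-V/def2-TZVP//B3LYP-D3(BJ)/def2-SVP in the gas phase. Changing the standard state leaves a barrier of 23.6 kcal/mol in free energy (low modes after Grimme, 1 M) above the separated molecules at ωB97M-V/def2-TZVP//B3LYP-D3(BJ)/def2-SVP in the gas phase.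

And what if only the level is exchanged? Side by side, on the geometries optimised at B3LYP-D3(BJ)/def2-SVP, the saddle point's and those of the minima on both sides, the barrier in electronic energy above the separated molecules in the gas phase comes to 6.5 kcal/mol at B3LYP-D3(BJ)/def2-SVP, 14.0 kcal/mol at B3LYP/6-31G(d), 12.2 kcal/mol at ωB97X-D/6-311+G(d,p), 14.0 kcal/mol at ωB97X-D/def2-TZVP and 11.9 kcal/mol at ωB97M-V/def2-TZVP.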